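Start with the groups on the reacting atoms, which you can read straight off the drawing: `C/[N:9]=[N+:4](\C)[N-:5]C(=O)C(F)(F)F.C[CH:1]=[CH2:8]>>C[N:9]1[N:4](C)[N:5](C(=O)C(F)(F)F)[CH2:8][C@@H:1]1C`. As drawn, from left to right, this step is a 1,3-dipolar cycloaddition of an azimine to an alkene. Take the azimine first, `C/[N:9]=[N+:4](\C)[N-:5]C(=O)C(F)(F)F`: what do you see? You have a chain of three nitrogens. N9, at one end, bears a methyl group and a double bond to N4. N4, in the middle, bears a second methyl group and the formal positive charge. N5, at the other end, bears the formal negative charge and a trifluoroacetyl group. And the alkene, `C[CH:1]=[CH2:8]`? C1 bears a methyl group and one hydrogen, C8 is a methylene end, and the two share the double bond. Which bonds change? Two bonds form: N9-C1 joins the methyl-bearing alkene carbon to the methylated end of the chain, and N5-C8 joins the methylene end to the acylated end. N9-N4 drops to a single bond, and C1-C8 drops to a single bond. What do you get? The product `C[C@H]1CN(C(=O)C(F)(F)F)N(C)N1C` has one new ring of five atoms and no formal charges. In this class two molecules meet at the saddle point; level, geometries and harmonic frequencies: B3LYP-D3(BJ)/def2-SVP, gas phase; both barriers count from the separated molecules. The energy that vibrations keep at absolute zero, the zero-point energy, differs between starting point and saddle point: that difference is added to the electronic barrier. In electronic energy the barrier is 3.8 kcal/mol, with zero-point energy 5.4 kcal/mol: this step's correction comes to +1.6 kcal/mol. The class is counted over 198 steps: their median correction is +1.6 kcal/mol, and four in five of them fall between +1.2 kcal/mol and +2.0 kcal/mol; the step told here lies inside that range. Adding 1.6 kcal/mol to the electronic barrier of each of these steps gave the one with zero-point energy to within 0.4 kcal/mol in at least four cases in five: the margin to keep. 3.8 kcal/mol plus 1.6 kcal/mol makes 5.4 kcal/mol; computed: 5.4 kcal/mol; the gap, 0.0 kcal/mol, lies inside the margin. With the geometries unchanged, a better level, ωB97M-V/def2-TZVP, gives this step an electronic barrier of 10.8 kcal/mol.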